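In `c12ccc(N3CCN(CC3)C)cc1nc([nH]2)-c1cc2c(cc1)[nH]c(-c1[c:9]c(cc(O)c1)OC[CH:5]=[CH2:3])n2>>c12[nH]c(-c3cc4nc([nH]c4cc3)-c3[c:9]4c(cc(c3)O)OC[C@H:5]4[CH2:3])nc2cc(N2CCN(C)CC2)cc1`, the bond to be made is C5-C9, and no bond is drawn as breaking. C3-C5 turns into a single bond. What happens here is a closure of a five-membered ring by an aryl radical at an allyl group. C9 is the ring carbon that carries the unpaired electron; it lies between the carbon bearing the benzimidazole substituent and the carbon bearing the allyl ether oxygen. C5 is the inner alkene carbon, bonded to the oxygen-linked methylene group, and C3 is the terminal methylene carbon. In the product C5 is a new stereocentre within the ring, and the unpaired electron stands on C3, now an exocyclic methylene group. A hydroxyl group sits on the same aryl ring, and the substituent carries a second benzimidazole and a methylpiperazine ring. The structures leave two questions on geometry open. How close does C9 come to C5 in the transition state, and how much does C3-C5 stretch there? For the alkene bond the computation returns C3-C5 measuring 1.33 Å at the reactant end of the path. The saddle point shows C5-C9 of length 2.36 Å at the saddle and C3-C5 at 1.34 Å at the saddle. The optimised product has C5-C9 at 1.53 Å at the product end and C3-C5 at 1.48 Å at the product end of the path. How high does the barrier lie, and what energy separates the two sides? Both energies and geometries were computed with OrbMol v2 (a neural network potential). In what comes next, counting starts at the starting minimum, in gas-phase free energy (298 K and 1 atm, low modes after Grimme). The calculation shows a 2.6 kcal/mol barrier. The step as a whole comes with a -33.1 kcal/mol reaction energy, between the two end minima. The barrier rests on one initial conformer. The potential approximates ωB97M-V in def2-TZVPD.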